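The forecaster saw the structures, the bonds that change, the level, the medium and the question. It saw no number of the calculation. I begin where it began, with the drawing: `Br[c:6]1o[cH:8][cH:1][cH:2]1.O=C1C=C(Br)C(=O)[CH:3]=[CH:9]1>>O=C1C=C(Br)C(=O)[C@H:3]2[C@H:8]3O[C@:6](Br)([CH:2]=[CH:1]3)[C@@H:9]12`

As drawn, from left to right, this step is a Diels-Alder reaction.

Partner A is `Br[c:6]1[cH:2][cH:1][cH:8]o1`, which bears C1, C2, C6 and C8, and partner B is `O=C1[CH:9]=[CH:3]C(=O)C(Br)=C1`, which bears C3 and C9.

I read partner A. It has a five-membered ring of four carbons and one oxygen. C6 and C8 are both bonded to that oxygen. C6 carries the bromine, and C8 carries a hydrogen. C2 stands next to C6, and C1 stands next to C8. The drawn double bonds are C6-C2 and C1-C8.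

Now partner B. It has a six-membered ring with two carbonyl groups. C3 and C9 are joined by a double bond, each carries a hydrogen, and each is bonded to a carbonyl carbon. The bromine stands on the other carbon-carbon double bond of that ring.

I commit to the bond changes. Two bonds form: C6-C9 and C8-C3. C6-C2 drops to a single bond. C1-C8 drops to a single bond. C2-C1 rises to a double bond. C9-C3 drops to a single bond. A new ring of six atoms closes through C6, C2, C1, C8, C3 and C9. The ring oxygen stays, as a bridge between C6 and C8.

Now the forecast. The forecaster reasoned that the two carbonyl groups would lower the empty orbital of partner B. It reasoned that the ring oxygen would raise the filled orbital of partner A. The forecaster concluded that electrons should flow from partner A to partner B, and it based its barrier on that pairing. The forecaster judged C3 and C9 to be roughly equivalent, and it reasoned that any difference would come from partner A. The forecaster thought the bromine on C6 would spread out charge building at that carbon. It concluded that C8-C3 should be clearly shorter than C6-C9 at the transition state. The forecaster reasoned that the strong pairing would keep both forming bonds long. It concluded that the transition state would be early.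

I leave the forecast and turn to the calculation, geometry before energy. The optimised structure has C6-C9 at 2.21 Å at the transition state. The forecast of 2.45 Å for C6-C9 turned out 0.24 Å too long. For the other new bond I read C8-C3 at 1.99 Å. The forecast of 2.15 Å for C8-C3 turned out 0.16 Å too long. For scale, I set beside them C6-C9 at 1.60 Å at the product end of the path and C8-C3 at 1.59 Å.

Bond orders come next. The charges are IAO charges and the bond orders are of Wiberg's kind, in the IAO basis, at B3LYP-D3(BJ)/def2-SVP. The two new bonds carry a bond order of 0.38 for C6-C9 at the transition state and a bond order of 0.50 for C8-C3. Inside partner A I find a bond order of 1.62 for C2-C1, a bond order of 1.23 for C6-C2 and a bond order of 1.21 for C1-C8. Inside partner B the reacting bond shows a bond order of 1.30 for C9-C3. Now I ask how far the new bonds have come. C6-C9 stands at 42% of its change in bond order, and C8-C3 stands at 54% of its change in bond order. The two forming bonds have made 48% of their change in bond order on average. The blind forecast that the transition state would be early does not hold: the transition state is central.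

I check the saddle point itself. It has a single imaginary frequency of 505i cm-1. Of the stretching of the two forming bonds in the imaginary mode, C6-C9 makes up 32%. Of the stretching of the two forming bonds in the imaginary mode, C8-C3 makes up 68%. I add a synchronicity of 0.88 at the transition state. Along the path the bonds change in one stage.

Now the energies. Energies are given in electronic energy at ωB97M-V/def2-TZVP//B3LYP-D3(BJ)/def2-SVP in the gas phase and a barrier is counted from the separated molecules, unless something else is named. The path computed for this step runs through the exo saddle point. The step as a whole gives a -12.8 kcal/mol reaction energy between the separate, relaxed molecules of the two sides, in electronic energy at ωB97M-V/def2-TZVP//B3LYP-D3(BJ)/def2-SVP in the gas phase. I split the climb into what each molecule pays and what the contact returns. The 24.7 kcal/mol of electronic energy to distort partner A, the 14.5 kcal/mol of electronic energy to distort partner B and the electronic interaction energy of -26.7 kcal/mol between them add up to the barrier of 12.5 kcal/mol in electronic energy above the separated molecules at B3LYP-D3(BJ)/def2-SVP in the gas phase. One figure remains, the one I set down for this step. The calculation arrives at a 15.6 kcal/mol barrier above the separated molecules, in electronic energy at ωB97M-V/def2-TZVP//B3LYP-D3(BJ)/def2-SVP in the gas phase. The blind forecast of 17.0 kcal/mol for the barrier in electronic energy above the separated molecules at ωB97M-V/def2-TZVP//B3LYP-D3(BJ)/def2-SVP in the gas phase turned out 1.4 kcal/mol too high, which counts as a hit.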